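Let's look at one position on a benzene ring: the ring carbon meta to the carbon that bears the nitrile sulfide unit. Eight groups are tried there: methoxymethyl, trifluoroacetyl, ethyl, acetoxy, methoxycarbonyloxy, acetyl, methoxycarbonyl and ethoxy. The partner is propene, `C=CC`, in every case.

Take the methoxymethyl member, with its reacting atoms labelled: `COCc1cccc([C:6]#[N+:1][S-:8])c1.C[CH:5]=[CH2:4]>>COCc1cccc([C:6]2=[N:1][S:8][C@H:5](C)[CH2:4]2)c1`. What happens in all eight? Read the labels with me. C6 is the carbon of the nitrile sulfide unit, joined to N1, and N1 is joined to S8. C4 is the methylene end of propene, and C5 is the carbon that carries the methyl group. C6-C4 forms, S8-C5 forms, and C4-C5 drops to a single bond. The carbon-nitrogen bond, drawn triple at the start, is drawn double at the end. The drawn product carries a five-membered ring of three carbons, one nitrogen and one sulfur.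

Where does the varied group sit relative to all this? You find it on the aryl ring attached to C6, with one ring carbon between the carbon bearing C6 and the carbon bearing the group. It is bonded to none of the labelled atoms.

You can sort the eight by the atom that joins the group to the ring. In trifluoroacetyl, acetyl and methoxycarbonyl that atom is a carbonyl carbon, as in `O=C(c1cccc(C#[N+][S-])c1)C(F)(F)F`. In ethoxy, acetoxy and methoxycarbonyloxy it is an oxygen, as in `CCOc1cccc(C#[N+][S-])c1`. In ethyl and methoxymethyl it is a methylene carbon, as in `CCc1cccc(C#[N+][S-])c1`.

So what is open? How high is the climb for each member, what do the two forming bonds look like at the saddle point, and what else changes along with the barrier?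

One convention before the climb: energies are given in electronic energy at ωB97M-V/def2-TZVP//B3LYP-D3(BJ)/def2-SVP in the gas phase, unless something else is named, and a barrier is counted from the separated molecules.

How high is it, then? Take the members in pairs. The barrier in electronic energy above the separated molecules at ωB97M-V/def2-TZVP//B3LYP-D3(BJ)/def2-SVP in the gas phase for the methoxymethyl member, 9.6 kcal/mol, is higher than that for the trifluoroacetyl member, 8.3 kcal/mol. Turn to the ethyl and acetoxy members: the barrier in electronic energy above the separated molecules at ωB97M-V/def2-TZVP//B3LYP-D3(BJ)/def2-SVP in the gas phase for the ethyl member, 9.8 kcal/mol, and that for the acetoxy member, 9.0 kcal/mol, are about the same. The methoxycarbonyloxy and acetyl members come next, and the barrier in electronic energy above the separated molecules at ωB97M-V/def2-TZVP//B3LYP-D3(BJ)/def2-SVP in the gas phase for the methoxycarbonyloxy member, 8.9 kcal/mol, and that for the acetyl member, 9.1 kcal/mol, are about the same. For the remaining two, the barrier in electronic energy above the separated molecules at ωB97M-V/def2-TZVP//B3LYP-D3(BJ)/def2-SVP in the gas phase for the ethoxy member, 10.8 kcal/mol, is higher than that for the methoxycarbonyl member, 9.4 kcal/mol. Across all eight you are looking at a range of 2.5 kcal/mol between the lowest and the highest value of the barrier in electronic energy above the separated molecules at ωB97M-V/def2-TZVP//B3LYP-D3(BJ)/def2-SVP in the gas phase in the series.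

What do the forming bonds look like at the saddle point? Go by the three groups you sorted. With a carbonyl carbon on the ring, the optimised structures have 2.26 Å for C6-C4 and 2.83 Å for S8-C5 at the transition state of the trifluoroacetyl member, 2.25 Å for C6-C4 and 2.82 Å for S8-C5 at the transition state of the acetyl member and 2.25 Å for C6-C4 and 2.81 Å for S8-C5 at the transition state of the methoxycarbonyl member. With an oxygen on the ring, you read 2.24 Å for C6-C4 and 2.79 Å for S8-C5 at the transition state of the ethoxy member, 2.25 Å for C6-C4 and 2.83 Å for S8-C5 at the transition state of the acetoxy member and 2.25 Å for C6-C4 and 2.82 Å for S8-C5 at the transition state of the methoxycarbonyloxy member. With a methylene carbon on the ring, there are 2.25 Å for C6-C4 and 2.80 Å for S8-C5 at the transition state of the ethyl member and 2.25 Å for C6-C4 and 2.81 Å for S8-C5 at the transition state of the methoxymethyl member.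

How far have those bonds come? You need the yardstick for that: the bond orders are of Wiberg's kind, in the IAO basis, at B3LYP-D3(BJ)/def2-SVP. The transition state is early in all eight members. Two members as a sample: on average the two forming bonds stand at 25% of their change in bond order at the transition state of the trifluoroacetyl member, and on average the two forming bonds stand at 27% of their change in bond order at the transition state of the ethoxy member.

The next quantity is the reaction energy, and you can keep the same four pairs. The calculation puts a reaction energy for the methoxymethyl member of -52.7 kcal/mol in electronic energy between the separate, relaxed molecules of the two sides at ωB97M-V/def2-TZVP//B3LYP-D3(BJ)/def2-SVP in the gas phase, and beside it stands a reaction energy for the trifluoroacetyl member of -55.3 kcal/mol in electronic energy between the separate, relaxed molecules of the two sides at ωB97M-V/def2-TZVP//B3LYP-D3(BJ)/def2-SVP in the gas phase. The second pair brings a reaction energy for the ethyl member of -52.1 kcal/mol in electronic energy between the separate, relaxed molecules of the two sides at ωB97M-V/def2-TZVP//B3LYP-D3(BJ)/def2-SVP in the gas phase, and with it a reaction energy for the acetoxy member of -52.9 kcal/mol in electronic energy between the separate, relaxed molecules of the two sides at ωB97M-V/def2-TZVP//B3LYP-D3(BJ)/def2-SVP in the gas phase. In the third pair you have a reaction energy for the methoxycarbonyloxy member of -53.7 kcal/mol in electronic energy between the separate, relaxed molecules of the two sides at ωB97M-V/def2-TZVP//B3LYP-D3(BJ)/def2-SVP in the gas phase and a reaction energy for the acetyl member of -54.0 kcal/mol in electronic energy between the separate, relaxed molecules of the two sides at ωB97M-V/def2-TZVP//B3LYP-D3(BJ)/def2-SVP in the gas phase. The fourth pair holds a reaction energy for the methoxycarbonyl member of -53.9 kcal/mol in electronic energy between the separate, relaxed molecules of the two sides at ωB97M-V/def2-TZVP//B3LYP-D3(BJ)/def2-SVP in the gas phase and a reaction energy for the ethoxy member of -51.7 kcal/mol in electronic energy between the separate, relaxed molecules of the two sides at ωB97M-V/def2-TZVP//B3LYP-D3(BJ)/def2-SVP in the gas phase.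

Does the reaction energy go along with the barrier here?

Among the eight members, in every pair that differs in both, the lower barrier in electronic energy above the separated molecules at ωB97M-V/def2-TZVP//B3LYP-D3(BJ)/def2-SVP in the gas phase goes with the lower reaction energy between the separate, relaxed molecules of the two sides; in one further pair the barrier differs though the reaction energy does not.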